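`C[Si:3](C)(C)[CH2:5][C:8](c1ccc(C#N)cc1)=[O:6]>>C[Si:3](C)(C)[O:6][C:8](c1ccc(C#N)cc1)=[CH2:5]` and `C[Si:3](C)(C)[CH2:5][C:8](C1CC1)=[O:6]>>C[Si:3](C)(C)[O:6][C:8](C1CC1)=[CH2:5]`.

Taken from left to right as drawn, the one reaction is a 1,3-shift of a silyl group from carbon to oxygen and so is the other.

The single change from one reaction to the other is the group on C8: the 4-cyanophenyl member carries a 4-cyanophenyl ring there, the cyclopropyl member a cyclopropyl ring. On the left-hand side of each reaction stands a ketone. Its carbonyl carbon is C8, its oxygen is O6, and the methylene carbon C5 next to C8 carries Si3 with three methyl groups. On the right-hand side stands a silyl enol ether, with Si3 on O6 and C5 as a terminal methylene end. The bond changes are the same in both members. Si3-O6 forms and Si3-C5 is lost. C5-C8 rises to a double bond, and C8-O6 drops to a single bond.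

The changed group stands directly on C8 on both sides of each reaction, so it sits on an atom whose bonds change and next to C5 and O6. In the 4-cyanophenyl member, one carbon of the six-membered ring is bonded to C8, and the cyano group stands on the ring carbon opposite it, further off from the reacting atoms. In the cyclopropyl member, one carbon of the three-membered ring is bonded to C8, and the other two ring carbons stand one bond further off.

A reaction energy is, for both members, the difference between the reactant and the product, each at its lowest located minimum, left-hand side subtracted from right-hand side; the four numbers rest on the structures optimised at B3LYP-D3(BJ)/def2-SVP; lower means further towards the negative; at 1.0 kcal/mol or less apart, two reaction energies are too close to call; neither the kind of energy nor the medium changes: each number is an electronic reaction energy in the gas phase.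

The reaction energies at B3LYP/def2-SVP are -8.2 kcal/mol (the 4-cyanophenyl member) and -7.0 kcal/mol (the cyclopropyl member); the 4-cyanophenyl member's reaction energy is the lower of the two, by 1.2 kcal/mol.

Taken at B3LYP-D3(BJ)/def2-SVP, the reaction energy is -7.6 kcal/mol in the 4-cyanophenyl member's case and -5.8 kcal/mol in the cyclopropyl member's; the 4-cyanophenyl member's reaction energy is the lower of the two, by 1.8 kcal/mol.

Subtracting the 4-cyanophenyl member's reaction energy from the cyclopropyl member's gives the energy of a formal exchange: the cyclopropyl member's reaction forwards, the 4-cyanophenyl member's backwards.

Putting B3LYP-D3(BJ)/def2-SVP in place of B3LYP/def2-SVP shifts the 4-cyanophenyl member's reaction energy by +0.6 kcal/mol and the cyclopropyl member's by +1.2 kcal/mol; the difference was +1.2 kcal/mol and becomes +1.8 kcal/mol: a change of 0.6 kcal/mol.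

Within the class (196 counted pairs from 185 reactions), a reaction energy shifts by 1.4 kcal/mol in the median, a difference by 0.6 kcal/mol (sizes only); eight in ten differences change by 1.4 kcal/mol at most; a lower member is named at B3LYP/def2-SVP in 156 pairs; at B3LYP-D3(BJ)/def2-SVP that member stays lower in 135, gives way in none, and the call is too close in 21; this pair is part of that count.

For a pair of the class that was not counted, carry the difference at B3LYP/def2-SVP over unchanged; eight times out of ten the difference at B3LYP-D3(BJ)/def2-SVP lies within 1.4 kcal/mol of that; in 135 of the 156 ranked pairs the lower member stays the same; the 0.6 kcal/mol of a difference compares with 1.4 kcal/mol for a reaction energy on its own: at least double; what is measured is the change of level, not the error of either level.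

Held against that rule, this pair's difference changes by 0.6 kcal/mol, within the rule's 1.4 kcal/mol; the ranking is the same both times: the 4-cyanophenyl member lies lower at B3LYP/def2-SVP and at B3LYP-D3(BJ)/def2-SVP.

How often such an estimate holds was counted on some computed cases of the class; for further cases it may hold less often.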